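`F[C:5][F:7].FC(F)(F)OC[C:4]#[CH:2]`

Study notes, starting with the groups at the reacting atoms. C5 carries two fluorines, one of them labelled F7. Of the two alkyne carbons, C2 is the terminal one and carries a hydrogen, while C4 carries a methylene group whose oxygen leads on to a trifluoromethyl group. The reaction as drawn: `F[C:5][F:7].FC(F)(F)OC[C:4]#[CH:2]>>FC(F)(F)OC[C:4]1=[CH:2][C@:5]1(F)[F:7]`. The step drawn here, read from left to right, is an addition of a singlet carbene to an alkyne (a cyclopropene forms).

On the reactant side stand two separate molecules. One is difluorocarbene, `F[C:5][F:7]`, in which the carbon has just two bonds. The other is the terminal alkyne `[CH:2]#[C:4]COC(F)(F)F`, an ether with the trifluoromethyl group on one side of its oxygen and the alkyne-bearing methylene on the other. The product side holds a single molecule, `FC(F)(F)OC[C:4]1=[CH:2][C:5]1(F)[F:7]`, a cyclopropene. This molecule has a three-membered ring with one double bond in it. The new bonds on the product side are C5-C2 and C5-C4, and both start from the former carbene carbon. C5 has two bonds on the reactant side and four on the product side, and it is the saturated carbon of the ring. No bond is gone as drawn. What the alkyne gives up is one bond of its triple bond: C2-C4 is triple in the alkyne and double in the product.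

The geometries, the harmonic frequencies and the energies all come from one level, B3LYP-D3(BJ)/def2-SVP in the gas phase; the class is one in which two molecules become one; for both reaction energies the reactant side's energy is taken off the product side's: a difference between the separate, relaxed molecules of the two sides. This step's reaction energy: -57.4 kcal/mol in electronic energy, -53.6 kcal/mol with zero-point energy; the correction is +3.8 kcal/mol. Every vibration keeps some energy even at absolute zero, its zero-point energy; where two molecules join, part of their translation and rotation turns into new vibrations, which add to the product side's zero-point energy. Across all classes, over 22,029 computed steps in which two molecules become one (none larger than 28 non-hydrogen atoms), the corrections centre on a median of +4.5 kcal/mol, with four in five between +3.4 kcal/mol and +5.6 kcal/mol; for a similar step of a class not counted here: add 4.5 kcal/mol to its electronic reaction energy; margin 1.1 kcal/mol. That count is mostly of cycloadditions, though, and a whole class of any kind can lie outside its margin. In this class by itself 239 steps are counted: a median correction of +3.7 kcal/mol, with four in five from +3.4 kcal/mol to +3.9 kcal/mol; this step's own correction lies inside that range. To estimate the reaction energy with zero-point energy of a further step of this class, add 3.7 kcal/mol to its electronic reaction energy and allow 0.3 kcal/mol, that range's farthest reach from its median; what the margin covers is the correction's spread, not the error of a reaction energy. On this step the coarser rule gives -52.9 kcal/mol against -53.6 kcal/mol computed: 0.7 kcal/mol apart, inside the coarser rule's margin of 1.1 kcal/mol. The class's rule yields -57.4 kcal/mol plus 3.7 kcal/mol, that is -53.7 kcal/mol, and leaves 0.1 kcal/mol to the computed -53.6 kcal/mol: inside the class's margin of 0.3 kcal/mol; on this step the class's rule is the closer of the two. On the same geometries the more reliable ωB97M-V/def2-TZVP gives this step an electronic reaction energy of -51.0 kcal/mol.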